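Let us begin at the reactant end of the path, with the open chain `O=[C:2]=[CH:9]/[CH:1]=[C:8](/c1cccnc1)[CH:4]=[CH2:5]`. Read it with me from the oxygen. C2 is the ketene carbon, with a double bond to the oxygen and a double bond to C9. C9 has a single bond to C1, and C1 has a double bond to C8. C8 carries the pyridine ring and also has a single bond to C4. C4 has a double bond to C5, the terminal methylene carbon.

Now set the two ends side by side: `O=[C:2]=[CH:9]/[CH:1]=[C:8](/c1cccnc1)[CH:4]=[CH2:5]>>O=[C:2]1[CH2:5][CH:4]=[C:8](c2cccnc2)[CH:1]=[CH:9]1`. As drawn, from left to right, this step is a six-electron ring closure of a dienylketene to a cyclohexa-2,4-dienone.

What has to change? The product `O=[C:2]1[CH:9]=[CH:1][C:8](c2cccnc2)=[CH:4][CH2:5]1` has a six-membered ring. C2-C5 forms, so a ring closes. C9-C1 rises to a double bond. C8-C4 rises to a double bond. C2-C9 drops to a single bond. C1-C8 drops to a single bond. C4-C5 drops to a single bond. Is any bond lost outright? None is. In the drawn product C5 is a ring methylene carbon bonded to the carbonyl carbon C2, and the pyridine ring still stands on C8. So you have one new bond and five changes of order around the chain. Where along the path does the transition state lie, how high is it, and how does C2-C5 develop?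

You need two conventions for that. The level is B3LYP-D3(BJ)/def2-SVP in the gas phase and the energies are given in electronic energy, unless something else is named; a barrier is counted from the minimum at the reactant end of the path. The bond orders are of Wiberg's kind, in the IAO basis.

Keep your eye on C2 and C5 along the calculated path. 6% into the stretch of the path in which the bonds change, the electronic energy at B3LYP-D3(BJ)/def2-SVP in the gas phase stands at 3.5 kcal/mol above the minimum at the reactant end of the path; C2-C5 is 2.52 Å long (bond order 0.08).

Where does the transition state lie? The transition state lies at 39% of the stretch of the path in which the bonds change.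

How high is it? The calculation gives a barrier in electronic energy above the minimum at the reactant end of the path at B3LYP-D3(BJ)/def2-SVP in the gas phase that comes to 6.9 kcal/mol, beside a barrier in electronic energy above the minimum at the reactant end of the path at ωB97M-V/def2-TZVP//B3LYP-D3(BJ)/def2-SVP in the gas phase that comes to 10.8 kcal/mol.

How far have the bonds come at that saddle point? Judged by how far the bond changes have come, the transition state is early.

Does anything interrupt the way from one end to the other? The path has a single stage.

Where is the middle of the change in C2-C5? C2-C5 is half changed at 55% of the stretch of the path in which the bonds change.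

Now go back to C2 and C5 on the computed path. 96% into the stretch of the path in which the bonds change, the electronic energy at B3LYP-D3(BJ)/def2-SVP in the gas phase stands at 20.4 kcal/mol below the minimum at the reactant end of the path; C2-C5 is 1.64 Å long (bond order 0.91).

Note that at 96% of that stretch the path is not yet at its end: the energy there lies 7.5 kcal/mol above the minimum at the product end of the path. The step as drawn has a -27.9 kcal/mol reaction energy in electronic energy between the minima at the two ends of the path at B3LYP-D3(BJ)/def2-SVP in the gas phase.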